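One bond has to form and one has to break in `C[S:5]CC1OCCO1.C=CC[CH2:7][Cl:2]>>C=CC[CH2:7][S@@+:5](C)CC1OCCO1.[Cl-:2]`: S5-C7 forms, C7-Cl2 breaks. As drawn, from left to right, this step is a bimolecular alkylation of a sulfide by an alkyl halide to a sulfonium salt. The sulfide `C[S:5]CC1OCCO1` carries a methyl group and a methylene group on its sulfur atom, and that methylene group is joined to a five-membered ring that holds two oxygen atoms. The alkyl halide `C=CC[CH2:7][Cl:2]` is an open chain of four carbon atoms, with a terminal double bond at one end and chlorine at the other. The labels mark the reacting atoms: S5 is the sulfur, C7 the methylene carbon that bears the chlorine, Cl2 the chlorine. C7 is bonded to Cl2 on the left side of the reaction and to S5 on the right. In the product `C=CC[CH2:7][S@@+:5](C)CC1OCCO1` S5 bears three carbon groups and a formal positive charge, and `[Cl-]` carries a formal negative charge. The double bond of the chain and the ring are drawn the same on both sides. The two partners on the left are neutral, and the two species on the right are ions.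

Two conventions apply from here on: barriers are counted from the complex of the two partners; unless something else is named they are given in electronic energy, in a conductor-like polarizable continuum model of acetonitrile, at B3LYP-D3(BJ)/ma-def2-SVP (with p functions on hydrogen); the geometries were optimised in that medium too. By bond order is meant the Wiberg bond order in the IAO basis. Where on the path does the transition state lie? The transition state comes at 46% of the stretch of the path in which the bonds change. What are the lengths and bond orders of S5-C7 and C7-Cl2 at this point? In the calculation, at 46% of the stretch of the path in which the bonds change the electronic energy at B3LYP-D3(BJ)/ma-def2-SVP (with p functions on hydrogen) in a conductor-like polarizable continuum model of acetonitrile is 17.8 kcal/mol above the complex of the two partners, with S5-C7 at 2.54 Å (bond order 0.36), C7-Cl2 at 2.42 Å (0.42). How high is the barrier of the step? The calculation gives a barrier of 17.8 kcal/mol in electronic energy above the complex of the two partners at B3LYP-D3(BJ)/ma-def2-SVP (with p functions on hydrogen) in a conductor-like polarizable continuum model of acetonitrile. Beside it stands a barrier of 25.4 kcal/mol in electronic energy above the complex of the two partners at ωB97M-V/def2-TZVP//B3LYP-D3(BJ)/ma-def2-SVP (with p functions on hydrogen) in a conductor-like polarizable continuum model of acetonitrile. How far has the change in bond order gone at the transition state? The two forming and breaking bonds have made 47% of their change in bond order at the transition state, on average: by that measure (under 40% early, over 60% late) it is central; where it lies on the way, in per cent of the stretch, is another measure. Along the path the bonds change in one stage. And where do S5-C7 and C7-Cl2 stand at the close of the stretch in which the bonds change? At 100% of the stretch of the path in which the bonds change the electronic energy at B3LYP-D3(BJ)/ma-def2-SVP (with p functions on hydrogen) in a conductor-like polarizable continuum model of acetonitrile is 2.0 kcal/mol above the complex of the two partners, with S5-C7 at 1.97 Å (bond order 0.88), C7-Cl2 at 2.94 Å (0.04). The point at 100% of that stretch is not the path's end: its energy stands 9.2 kcal/mol above the minimum at the product end of the path. The step has a reaction energy of -7.2 kcal/mol in electronic energy between the minima at the two ends of the path at B3LYP-D3(BJ)/ma-def2-SVP (with p functions on hydrogen) in a conductor-like polarizable continuum model of acetonitrile.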